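Notes to self on what "the barrier" means for this cycloaddition. Start with the drawings. In `CN(C)C(=O)[CH:9]=[N+:4]=[N-:1]` the carbon C9 carries one hydrogen and the carbonyl carbon of the dimethylamide group, and it is joined to N4, which bears the formal positive charge; N1 at the end bears the negative one. In `C/[CH:8]=[CH:7]/C=O` C8 carries a methyl group and C7 carries the aldehyde group. The product `CN(C)C(=O)[C@H:9]1[N:4]=[N:1][C@@H:7](C=O)[C@@H:8]1C` is a ring of five atoms. Two bonds form, C9-C8 and N1-C7. The bond C8-C7 drops to a single bond, and so does C9-N4.

There is one saddle point. How high is it, and which of several correct answers do I quote? How does the answer depend on the kind of energy, and on where the count starts?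

A definition to have ready for the soft vibrations. In the treatment of low modes after Grimme, the entropy of each vibration is placed between the harmonic-oscillator value and the free-rotor value, sliding toward the rotor as the vibration gets softer, while zero-point energy and enthalpy are kept harmonic. That is all the term means.

Convention before any number: what follows is electronic energy at ωB97M-V/def2-TZVP on geometries from B3LYP-D3(BJ)/def2-SVP in the gas phase wherever nothing else is named, with each barrier counted from the separated molecules. In that convention the calculation gives a barrier of 15.0 kcal/mol in electronic energy above the separated molecules at ωB97M-V/def2-TZVP//B3LYP-D3(BJ)/def2-SVP in the gas phase.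

Now the kinds of energy. With vibrations at their ground level added, I get a barrier of 17.1 kcal/mol in electronic energy with zero-point energy above the separated molecules at ωB97M-V/def2-TZVP//B3LYP-D3(BJ)/def2-SVP in the gas phase. The thermal step leads to a barrier of 16.2 kcal/mol in enthalpy above the separated molecules at ωB97M-V/def2-TZVP//B3LYP-D3(BJ)/def2-SVP in the gas phase. Then comes a barrier of 30.9 kcal/mol in free energy (harmonic, 1 atm) above the separated molecules at ωB97M-V/def2-TZVP//B3LYP-D3(BJ)/def2-SVP in the gas phase. For the size of that step, going from electronic energy to free energy (harmonic, 1 atm) at B3LYP-D3(BJ)/def2-SVP in the gas phase raises the barrier, counted from the separated molecules, by 15.8 kcal/mol.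

Next the soft vibrations. Treated in the way defined above, the same saddle point has a barrier of 31.3 kcal/mol in free energy (low modes after Grimme, 1 atm) above the separated molecules at ωB97M-V/def2-TZVP//B3LYP-D3(BJ)/def2-SVP in the gas phase.

Then the standard state. The harmonic version comes out as a barrier of 29.0 kcal/mol in free energy (harmonic, 1 M) above the separated molecules at ωB97M-V/def2-TZVP//B3LYP-D3(BJ)/def2-SVP in the gas phase, and the Grimme version as a barrier of 29.4 kcal/mol in free energy (low modes after Grimme, 1 M) above the separated molecules at ωB97M-V/def2-TZVP//B3LYP-D3(BJ)/def2-SVP in the gas phase.

Then the starting point of the count. From where else can the climb be counted? The computed value is then a barrier of 18.9 kcal/mol in electronic energy above the complex of the two partners at ωB97M-V/def2-TZVP//B3LYP-D3(BJ)/def2-SVP in the gas phase. The free-energy counterpart is a barrier of 21.6 kcal/mol in free energy (harmonic, 1 M) above the complex of the two partners at ωB97M-V/def2-TZVP//B3LYP-D3(BJ)/def2-SVP in the gas phase. How far apart do the two zeros lie at the geometry level? There, counted from the complex of the two partners the barrier in electronic energy at B3LYP-D3(BJ)/def2-SVP in the gas phase is 8.3 kcal/mol higher than counted from the separated molecules. One caution: in a basis of this size each partner borrows the other's basis functions once the two are close, which lowers the complex and the transition state by a few kcal/mol against the separated molecules (basis-set superposition).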